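Look at what sits on and next to the reacting atoms in this step, read from left to right: `COC(=O)[c:6]1c(=O)o[cH:3][cH:7][cH:2]1.c1coc([CH:1]=[CH2:5])n1>>COC(=O)[C@@:6]12C(=O)O[C@@H:3]([CH:7]=[CH:2]1)[C@H:1](c1ncco1)[CH2:5]2`. The step drawn here, read from left to right, is a Diels-Alder reaction of a 2-pyrone with an alkene.

What is the molecule on the left? It is a ring of six atoms, five carbons and one oxygen, with a carbonyl carbon beside that oxygen. Which ring atoms react? They are C6 and C3. C6 carries the methyl ester group and stands next to the ring carbonyl, and C3 carries one hydrogen and is bonded to the ring oxygen. Between them lie C2 and C7, each with one hydrogen. And the alkene? It is a vinyl group on an oxazole ring. C1 carries one hydrogen and is bonded to the oxazole carbon that stands between the ring oxygen and the ring nitrogen, and C5 is a methylene end.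

Which bonds are new on the product side? Two bonds form, C6-C5 and C3-C1. No bond breaks as drawn. What becomes of the double bonds? C1-C5 drops to a single bond, C6-C2 drops to a single bond and C7-C3 drops to a single bond, while C2-C7 rises to a double bond.

What do you have on the right? It is one molecule, a bridged lactone in which three bridges join C6 and C3: the carbonyl and oxygen of the lactone, C2 and C7, and C1 and C5. The methyl ester group stands on C6 and the oxazole ring on C1. The drawing gives a defined configuration at C6, C3 and C1.

Both levels are run on one set of geometries, from B3LYP-D3(BJ)/def2-SVP; all energies are electronic energies in the gas phase; by reaction energy is meant the difference between the separate, relaxed molecules of the two sides. From B3LYP-D3(BJ)/def2-SVP to B3LYP-D3(BJ)/def2-TZVP this step's reaction energy goes from -23.3 kcal/mol to -16.0 kcal/mol; that is a shift of +7.3 kcal/mol. Among the 317 steps counted for this class, the median shift is +7.0 kcal/mol and eight of ten fall between +6.2 kcal/mol and +8.4 kcal/mol; this step is among those counted and lies inside that span. As to a further step of the class, the estimate of the reaction energy at B3LYP-D3(BJ)/def2-TZVP is the value at B3LYP-D3(BJ)/def2-SVP plus 7.0 kcal/mol; the margin is 1.4 kcal/mol, that span's farthest reach from its median; the margin is on the shift between the two levels alone, not on how accurate either level is. Worked on this step, -23.3 kcal/mol plus 7.0 kcal/mol makes -16.3 kcal/mol; the calculation at B3LYP-D3(BJ)/def2-TZVP has -16.0 kcal/mol; the difference, 0.3 kcal/mol, is inside the margin. On the same geometries the more reliable ωB97M-V/def2-TZVP gives this step a reaction energy of -30.0 kcal/mol.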